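`Cl/[CH:6]=[CH:1]/[CH:5]=[CH2:9].FC[CH:4]=[O:8]`

Study notes, own use. Chlorine sits on C6, one end of the diene, and the other end, C9, is a bare methylene. The fluoromethyl group sits on C4, the carbonyl carbon, which is double-bonded to O8. The reaction as drawn: `Cl/[CH:6]=[CH:1]/[CH:5]=[CH2:9].FC[CH:4]=[O:8]>>FC[C@@H:4]1[C@H:6](Cl)[CH:1]=[CH:5][CH2:9][O:8]1`

As drawn, from left to right, this step is a hetero-Diels-Alder reaction of a diene with a heterodienophile.

Reading the two sides, C6-C4 forms and C9-O8 forms. C1-C5 rises to a double bond, while C6-C1 and C5-C9 each drop to a single bond, and C4-O8 drops to a single bond too. In the product the six ring atoms are C4, C6, C1, C5, C9 and O8. At the transition state the reacting atoms form a ring of six atoms, on the endo path.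

The forecaster reasoned that the chlorine made the diene electron-poor for a diene and that the fluorine made the aldehyde more electrophilic. It reasoned that this pairing lacked strong donor-acceptor matching. The barrier should therefore sit above that of a well-matched all-carbon pair. The forecaster reasoned that three pi bonds would give way to two sigma bonds plus one pi bond. The reaction should run downhill, though less so than an all-carbon analogue because of the loss of the strong carbonyl pi bond. The chlorine on the new ring carbon should add little stabilization.

Now the energies. Unless the sentence names something else, read every energy as electronic energy at ωB97M-V/def2-TZVP on geometries from B3LYP-D3(BJ)/def2-SVP in the gas phase and every barrier as measured from the separated molecules. The saddle point stands at a barrier of 24.8 kcal/mol above the separated molecules, in electronic energy at ωB97M-V/def2-TZVP//B3LYP-D3(BJ)/def2-SVP in the gas phase. The blind forecast of 28.0 kcal/mol for the barrier in electronic energy above the separated molecules at ωB97M-V/def2-TZVP//B3LYP-D3(BJ)/def2-SVP in the gas phase was 3.2 kcal/mol too high.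

Next, the kinds of energy. Zero-point energy is the vibrational energy a molecule keeps even at its lowest vibrational level. With that term in, the calculation has a barrier of 27.4 kcal/mol above the separated molecules, in electronic energy with zero-point energy at ωB97M-V/def2-TZVP//B3LYP-D3(BJ)/def2-SVP in the gas phase. Enthalpy comes next, with a barrier of 26.1 kcal/mol above the separated molecules, in enthalpy at ωB97M-V/def2-TZVP//B3LYP-D3(BJ)/def2-SVP in the gas phase. Harmonic free energy brings a barrier of 41.0 kcal/mol above the separated molecules, in free energy (harmonic, 1 atm) at ωB97M-V/def2-TZVP//B3LYP-D3(BJ)/def2-SVP in the gas phase. Treating the low modes after Grimme gives a barrier of 41.2 kcal/mol above the separated molecules, in free energy (low modes after Grimme, 1 atm) at ωB97M-V/def2-TZVP//B3LYP-D3(BJ)/def2-SVP in the gas phase. Changing the standard state gives a barrier of 39.1 kcal/mol above the separated molecules, in free energy (harmonic, 1 M) at ωB97M-V/def2-TZVP//B3LYP-D3(BJ)/def2-SVP in the gas phase. The Grimme treatment in that state gives a barrier of 39.3 kcal/mol above the separated molecules, in free energy (low modes after Grimme, 1 M) at ωB97M-V/def2-TZVP//B3LYP-D3(BJ)/def2-SVP in the gas phase.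

Up to here the count starts from the separated molecules. The other zero is the complex of the two partners. Counted from the complex of the two partners the barrier in electronic energy at B3LYP-D3(BJ)/def2-SVP in the gas phase is 4.2 kcal/mol higher than counted from the separated molecules. Keep basis-set superposition in mind: with a double-zeta basis, partners that sit close use each other's basis functions, so the complex and the saddle point both come out a few kcal/mol too low relative to the separated molecules. Now the barriers from the complex itself. In electronic energy the calculation has a barrier of 27.1 kcal/mol above the complex of the two partners, in electronic energy at ωB97M-V/def2-TZVP//B3LYP-D3(BJ)/def2-SVP in the gas phase. With the Grimme treatment, the same zero carries a barrier of 31.1 kcal/mol above the complex of the two partners, in free energy (low modes after Grimme, 1 atm) at ωB97M-V/def2-TZVP//B3LYP-D3(BJ)/def2-SVP in the gas phase.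

Last, where the step leads. The path closes with a reaction energy of -23.4 kcal/mol between the minima at the two ends of the path, in electronic energy at ωB97M-V/def2-TZVP//B3LYP-D3(BJ)/def2-SVP in the gas phase. The geometry method has a reaction energy of -21.4 kcal/mol between the minima at the two ends of the path, in electronic energy at B3LYP-D3(BJ)/def2-SVP in the gas phase. The two sides stand at a reaction energy of -29.6 kcal/mol between the separate, relaxed molecules of the two sides, in electronic energy at ωB97M-V/def2-TZVP//B3LYP-D3(BJ)/def2-SVP in the gas phase. The blind forecast of -20.0 kcal/mol for the reaction energy in electronic energy between the separate, relaxed molecules of the two sides at ωB97M-V/def2-TZVP//B3LYP-D3(BJ)/def2-SVP in the gas phase was 9.6 kcal/mol too high.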